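The first reaction is `C1[C@@H]2N=[CH:4][O:11][CH2:7][C@H]12>>C1[C@H](N=[CH2:4])[C@@H]1[CH:7]=[O:11]`, and the second reaction is `C=[C:3]1[C:12](C)=[C:2](O)O[CH2:5]1>>C=[C:3]=[C:12](C)[C@@:2]1(O)O[CH2:5]1`. Which of the two rearrangements, the opening of a cyclopropane-fused six-membered ring by a hydrogen shift or the contraction of a five-membered ring to an epoxide by a methylene shift, has the higher barrier, and does the gap between them stay the same from electronic energy to free energy?

Take the first reaction. Its reactant is bicyclic. A three-membered carbon ring, a cyclopropane, shares one bond with a six-membered ring, and that shared bond joins the two methine carbons of the cyclopropane. The third cyclopropane carbon is an unlabelled methylene. Going round the six-membered ring from the shared bond, one meets a nitrogen, then C4, then O11, then C7, and so back to the other carbon of the shared bond. The nitrogen is joined to C4 by a double bond, and C4 carries one hydrogen and a single bond to O11. Nitrogen, C4 and O11 thus make one unit, a carbon with a double bond to nitrogen and a single bond to oxygen. C7 is a ring methylene: it bears two hydrogens, H7 and one other, and single bonds to O11 and to a cyclopropane carbon.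

Across the arrow H7 leaves C7 and ends on C4. C7-H7 breaks and C4-H7 forms. O11-C4 breaks in the same step, and the six-membered ring is open. C7-O11 rises to a double bond. The hydrogen thus moves between the two carbons that flank O11. What stands at the end and was absent at the start is a pair of groups on the cyclopropane. One of its methine carbons bears an aldehyde group, built from C7 and O11, with one hydrogen left on C7. The neighbouring methine carbon bears a nitrogen with a double bond to C4, and C4 is now a terminal methylene with two hydrogens, its original one and the former H7. The double bond between nitrogen and C4 is there on both sides of the arrow. The cyclopropane keeps its three ring bonds. The reactant has two rings and the product has one. In the calculation the reacting atoms C4, H7, C7 and O11 form a ring of four atoms at the transition state.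

Turn to the second reaction. Its reactant holds one ring of five atoms: C3, C12, C2, a ring oxygen and C5. C3 carries an exocyclic methylene, joined by a double bond. C12 carries a methyl group and is joined to C2 by the double bond inside the ring. C2 carries a hydroxyl group beside the ring oxygen, so one carbon of the ring alkene bears two oxygens. C5 is a ring methylene linking that oxygen to C3. The molecule thus has two carbon-carbon double bonds, one inside the ring and one outside it, on neighbouring ring atoms.

Across the arrow C5 moves from C3 to C2, taking its two hydrogens along. C5-C3 breaks and C5-C2 forms. C12-C3 rises to a double bond, and C2-C12 drops to a single bond. The ring oxygen keeps both of its bonds, to C2 and to C5. At the end C2, C5 and that oxygen make an epoxide, and the five-membered ring is gone. C2 keeps the hydroxyl group and now has four neighbours: the hydroxyl oxygen, the ring oxygen, C5 and C12. The product drawing carries a stereocentre there, and the reactant drawing carries none. C3 ends with two neighbours, the terminal methylene and C12, each joined by a double bond, so these three carbons make an allene, with the methyl group still on C12. Every hydrogen stands on the same atom at both ends of the arrow. In the calculation the reacting atoms C5, C2, C12 and C3 form a ring of four atoms at the transition state.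

Read side by side, the two drawings share several features. In each, one bond forms. Each transition state holds a ring of four reacting atoms. Each product carries a three-membered ring: in one a cyclopropane present from the start, in the other an epoxide made in the step. They also part in several ways. The atom that travels in the first reaction is a hydrogen, and in the second reaction it is a methylene carbon with its hydrogens. Two bonds break in the first reaction, and one breaks in the second. The ring count goes from two to one in the first reaction and stays at one in the second. The first reaction holds a nitrogen and an oxygen, the second reaction two oxygens and a methyl group. The first reaction ends with an aldehyde group, the second reaction with an allene.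

For the hydrogen shift and the methylene shift, one or more of the bonds that form or break in the first reaction end at a hydrogen atom, in the second reaction none does; both start from one molecule and end as one; the two are paired because their electronic barriers lie within 5.0 kcal/mol, their heavy atoms within three, they share no molecule and are not of one class.

The level is ωB97M-V/def2-TZVP on geometries from B3LYP-D3(BJ)/def2-SVP in the gas phase throughout; each barrier is counted from the minimum at the reactant end of the path. Temperature 298.15 K; zero-point and thermal terms from a frequency calculation at B3LYP-D3(BJ)/def2-SVP.

The first reaction's barrier in kcal/mol: electronic energy 89.4; with zero-point energy 84.4; enthalpy 84.4; free energy (harmonic, 1 atm) 84.6; free energy (low modes after Grimme, 1 M) 84.5.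

The barrier of the second reaction, kind by kind, in kcal/mol: 92.3 (electronic energy), 88.9 (with zero-point energy), 89.1 (enthalpy), 88.6 (free energy, harmonic, 1 atm), 88.6 (free energy, low modes after Grimme, 1 M).

Moving the standard state from 1 atm to 1 M leaves both free-energy barriers as they are: in each reaction one species goes in and one saddle point comes out. What is left of the last step once the standard state is set aside, about 0.0 in the first reaction and about 0.0 kcal/mol in the second, is the low modes' treatment after Grimme.

In electronic energy the second reaction's barrier is the higher by 2.9 kcal/mol, in free energy (low modes after Grimme, 1 M) by 4.1 kcal/mol: the gap has grown by 1.2 kcal/mol. Step by step, the first reaction's barrier less the second's changes by -1.6 with zero-point energy, by -0.2 on the way to enthalpy, by +0.7 on the way to free energy and by -0.1 kcal/mol in the last step: together -1.2 kcal/mol, from -2.9 kcal/mol in electronic energy to -4.1 kcal/mol in free energy (low modes after Grimme, 1 M); a plus raises the first reaction's barrier against the second's. Of the four steps zero-point energy moves the gap most; that step leads in 74 of every 100 pairs of this kind (a hydrogen at the changing bonds in one reaction alone; both from one molecule to one) drawn as this one is, computed alike, in which one step leads at all; the parts of zero-point energy and of the step to free energy have opposite signs. Zero-point energy shifts the first reaction's barrier by -5.0 and the second reaction's by -3.4 kcal/mol; 1.6 kcal/mol lies between the two steps, and the lower one is the first reaction's.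

C7-H7 sits, in the reactant of the hydrogen shift, on the ring carbon flanked by O11 and a cyclopropane carbon. The first reaction has seven modes above 2,500 cm-1 in the reactant and six at the saddle point; the second has eight and eight; in both the first count equals the number of bonds to hydrogen atoms; C7-H7, the one bond to hydrogen that breaks in the first reaction, stands beside one such mode that is missing at its saddle point; the second reaction has no bond to hydrogen that breaks and keeps every such mode.

Set the stretches of the bonds to hydrogen beside everything else, and of the two zero-point steps the modes above 2,500 cm-1 give -4.3 in the first reaction and +0.2 kcal/mol in the second, 4.5 kcal/mol apart, the lower in the first reaction; all other modes together give -0.7 in the first and -3.6 kcal/mol in the second.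

In the pair of a hydrogen shift and a methylene shift, as in 79 of 100 pairs of this kind, the reaction with a hydrogen among the atoms whose bonds form or break has the lower zero-point step; this share is counted over all pairs of the kind, and asks only which zero-point step is the lower.

The modes above 2,500 cm-1 are the stretches of the bonds to hydrogen; in the first reaction the hydrogen whose bond breaks has no such stretch at the saddle point, and that stretch's zero-point energy comes off the barrier; of the 4.5 kcal/mol that the modes above 2,500 cm-1 put between the two zero-point steps, all other modes together take back 2.9 kcal/mol.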